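`CO[c:4]1[cH:7][cH:2]o[cH:6]1.O=C(C(F)(F)F)[CH:5]=[CH2:1]>>CO[C:4]1=[CH:7][C@@H:2]2O[C@H:6]1[C@@H:5](C(=O)C(F)(F)F)[CH2:1]2`

`Br[c:4]1[cH:7][cH:2]o[cH:6]1.O=C(C(F)(F)F)[CH:5]=[CH2:1]>>O=C(C(F)(F)F)[C@@H:5]1[C@@H:6]2O[C@@H:2]([CH:7]=[C:4]2Br)[CH2:1]1`

Taken from left to right as drawn, the one reaction is a Diels-Alder reaction and so is the other.

Both members share one partner on the left-hand side, `[CH2:1]=[CH:5]C(=O)C(F)(F)F`, in which C1-C5 is a double bond with a methylene end at C1 and a trifluoroacetyl group on C5. Beside it, the methoxy member has `CO[c:4]1[cH:7][cH:2]o[cH:6]1` and the bromo member has `Br[c:4]1[cH:7][cH:2]o[cH:6]1`: each is a furan ring in which the ring oxygen links C2 and C6. The right-hand side of each member is one molecule, `CO[C:4]1=[CH:7][C@H:2]2[CH2:1][C@H:5](C(=O)C(F)(F)F)[C@@H:6]1O2` for the methoxy member and `O=C([C@H:5]1[CH2:1][C@@H:2]2[CH:7]=[C:4](Br)[C@H:6]1O2)C(F)(F)F` for the bromo member. Its six-membered carbon ring runs through C1, C2, C7, C4, C6 and C5, and the oxygen bridges C2 and C6. The right-hand side has two bonds that the left-hand side has not: C2-C1 and C6-C5. C1-C5, C2-C7 and C4-C6 are double bonds on the left-hand side and single bonds on the right-hand side. C7-C4 is a single bond on the left-hand side and a double bond on the right-hand side. The one changed group is the substituent on C4: a methoxy group, bound through its oxygen, in the methoxy member and a bromine atom in the bromo member. On both sides it sits directly on C4, an atom whose bonds change, as C4-C6 and C7-C4 both end there. C4 stands next to C6, one end of the new bond C6-C5.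

One definition serves both members: right-hand side less left-hand side, taken between the separate, relaxed molecules of the two sides; lower means further towards the negative; at 1.0 kcal/mol or less apart, two reaction energies are too close to call; neither the level nor the medium changes: each number is a reaction energy at B3LYP-D3(BJ)/def2-SVP in the gas phase; the four numbers rest on the structures optimised at B3LYP-D3(BJ)/def2-SVP, on which the harmonic frequencies are computed at the same level; free energy is meant at 298.15 K, with each molecule as an ideal gas at 1 atm; a product that is one molecule has less free motion than the two reactants had, and only the free energy counts that loss of entropy.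

In electronic energy the methoxy member shows a reaction energy of -15.5 kcal/mol, the bromo member one of -12.8 kcal/mol; the two differ by 2.7 kcal/mol, with the methoxy member the lower.

In free energy, 1.9 kcal/mol is computed as the reaction energy of the methoxy member, 4.9 kcal/mol as that of the bromo member; the methoxy member's reaction energy is the lower of the two, by 3.0 kcal/mol.

The bromo member's reaction energy less the methoxy member's equals the energy of an exchange on paper, in which the bromo member's reaction runs forwards and the methoxy member's backwards.

From electronic energy to free energy, +17.4 kcal/mol is the shift of the methoxy member's reaction energy and +17.7 kcal/mol that of the bromo member's: the difference goes from +2.7 kcal/mol to +3.0 kcal/mol, a change of 0.3 kcal/mol.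

For this class the count runs over 3,577 pairs, which draw on 3,821 reactions: a reaction energy shifts by 18.9 kcal/mol in the median, a difference by 0.4 kcal/mol (sizes only); eight in ten differences change by 0.8 kcal/mol at most; for the 2,301 pairs that can be ranked in electronic energy, the ranking in free energy is the same in 2,071, reversed in none and too close to call in 230; that count includes this pair.

If the pair is a new one of this class, the difference in electronic energy is kept as the estimate in free energy, with 0.8 kcal/mol either way covering eight cases out of ten; of the 2,301 ranked pairs the ranking survives in 2,071; one reaction energy alone shifts by 18.9 kcal/mol in the median, at least double the 0.4 kcal/mol of a difference; the 0.8 kcal/mol reflects how the differences scatter, not how accurate the harmonic treatment is.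

This pair's own difference changes by 0.3 kcal/mol between the two settings, within the rule's 0.8 kcal/mol; the ranking is the same both times: the methoxy member lies lower in electronic energy and in free energy.

How often such an estimate holds was counted on some computed cases of the class; for further cases it may hold less often.

On the same geometries ωB97M-V/def2-TZVP gives electronic reaction energies of -19.5 kcal/mol for the methoxy member and -16.3 kcal/mol for the bromo member. In free energy that makes -2.1 kcal/mol for the methoxy member, so the sign there depends on the level.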